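The structures as drawn are `Brc1ccc(C[C:3]#[CH:7])cc1.C1CO[BH:8]O1>>Brc1ccc(C/[CH:3]=[CH:7]/[B:8]2OCCO2)cc1`. On the left, C3 and C7 are the two carbons of a terminal triple bond. C7 carries one hydrogen, and C3 carries a methylene group that links the alkyne to a benzene ring with bromine in the para position. The second molecule, `[BH:8]1OCCO1`, is a five-membered ring of one boron, two oxygen and two carbon atoms. Its boron, B8, is bonded to both ring oxygens and carries H8. On the right, in `Brc1ccc(C/[CH:3]=[CH:7]/[B:8]2OCCO2)cc1`, B8 stands on the terminal carbon C7 and the former H8 stands on C3. The C7-B8 bond and the C3-H8 bond are new, the B8-H8 bond is lost, and C7-C3 is drawn as a double bond. As drawn, from left to right, this step is a hydroboration of an alkyne by a free monomeric borane, boron and hydrogen adding to one side over four centres.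

How high is the saddle point of this step? Does that height come out as one number, or as several on one and the same structure? And where does the path end, measured from its start? A height needs a convention: here the level is ωB97M-V/def2-TZVP//B3LYP-D3(BJ)/def2-SVP in the gas phase, energies are told in electronic energy and a barrier is measured from the separated molecules, save where something else is named. For the separated alkyne and borane, the calculation gives a barrier of 31.6 kcal/mol in electronic energy above the separated molecules at ωB97M-V/def2-TZVP//B3LYP-D3(BJ)/def2-SVP in the gas phase.

The structures can stay fixed while the level of theory is exchanged. On the geometries optimised at B3LYP-D3(BJ)/def2-SVP, the saddle point's and those of the minima on both sides, the barrier in electronic energy above the separated molecules in the gas phase comes to 29.5 kcal/mol at B3LYP-D3(BJ)/def2-SVP, 37.5 kcal/mol at B3LYP/6-31G(d), 23.0 kcal/mol at PBE0-D3(BJ)/def2-SVP and 31.6 kcal/mol at ωB97M-V/def2-TZVP. The same spread can also be told as shifts from one reference. With B3LYP-D3(BJ)/def2-SVP as the reference, B3LYP/6-31G(d)//B3LYP-D3(BJ)/def2-SVP gives a barrier, counted from the separated molecules, that is 8.0 kcal/mol higher, in electronic energy in the gas phase. In the same comparison, with B3LYP-D3(BJ)/def2-SVP as the reference, PBE0-D3(BJ)/def2-SVP//B3LYP-D3(BJ)/def2-SVP gives a barrier, counted from the separated molecules, that is 6.5 kcal/mol lower, in electronic energy in the gas phase.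

Now the end of the path. The step has a reaction energy of -46.9 kcal/mol in electronic energy between the minima at the two ends of the path at B3LYP-D3(BJ)/def2-SVP in the gas phase. It also has a reaction energy of -45.5 kcal/mol in electronic energy between the minima at the two ends of the path at ωB97M-V/def2-TZVP//B3LYP-D3(BJ)/def2-SVP in the gas phase.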